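Let us put both reactions on the board. The propyl member is `C1CC1[N+:6](=[CH2:2])[O-:4].CCCC[C:9]#[CH:3]>>CCCC[C:9]1=[CH:3][O:4][N:6](C2CC2)[CH2:2]1`, and the 2-pyridyl member is `C1CC1[N+:6](=[CH2:2])[O-:4].c1ccc(C[C:9]#[CH:3])nc1>>c1ccc(C[C:9]2=[CH:3][O:4][N:6](C3CC3)[CH2:2]2)nc1`. We start with the nitrone `[CH2:2]=[N+:6]([O-:4])C1CC1`, which is the same molecule in both members. Its nitrogen N6 carries a cyclopropyl group and a formal positive charge, C2 is a bare methylene end, and O4 bears the formal negative charge. On the alkyne side, C3 is the terminal carbon with its hydrogen, and C9 is the internal one. C9 carries a methylene in both members. Past that methylene the two differ: `[CH:3]#[C:9]CCCC` has a propyl group there, and `[CH:3]#[C:9]Cc1ccccn1` has a 2-pyridyl group. The changed group stands on the carbon next to C9, and that carbon takes no new bond. Two bonds must form, C2-C9 and O4-C3, while C2-N6 drops to a single bond and C3-C9 drops from a triple to a double bond. That closes a five-membered ring holding C2, C9, C3, O4 and N6.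

What would someone with only these drawings say? The forecaster reasoned that the saturated carbon would leave the substituent only a weak effect on the alkyne. It reasoned that the pyridine ring would withdraw electrons relative to an alkyl group, and that this should make the alkyne a little more reactive toward the nitrone. The forecaster expected the polarizable ring to add some dispersion stabilization at the transition state. The forecaster concluded that the 2-pyridyl member would have the lower barrier by a small margin.

The setting, unless another is named: electronic energy, ωB97M-V/def2-TZVP//B3LYP-D3(BJ)/def2-SVP, the gas phase, with a barrier measured from the separated molecules. On the direction of the effect, the blind forecast that the 2-pyridyl member would have the lower barrier holds: the barrier in electronic energy above the separated molecules at ωB97M-V/def2-TZVP//B3LYP-D3(BJ)/def2-SVP in the gas phase for the 2-pyridyl member, 14.0 kcal/mol, is lower than that for the propyl member, 16.0 kcal/mol. As for its size, the blind forecast of 1.2 kcal/mol for the gap by which the 2-pyridyl member would lie below the other, both barriers taken in electronic energy above the separated molecules at ωB97M-V/def2-TZVP//B3LYP-D3(BJ)/def2-SVP in the gas phase, came out 0.8 kcal/mol too small, which counts as a hit. Set side by side, the barrier in electronic energy above the separated molecules at ωB97M-V/def2-TZVP//B3LYP-D3(BJ)/def2-SVP in the gas phase of the 2-pyridyl member lies 2.0 kcal/mol below that of the propyl member.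

Now to each transition state, where the reacting atoms form a ring of five atoms in both members. The bond orders are of Wiberg's kind, in the IAO basis, at B3LYP-D3(BJ)/def2-SVP. The changed group stands next to C9, and we ask about C2-C9, then about O4-C3: their distances, how far each has come, and how evenly they change. The two members are about the same in the C2-C9 distance, the O4-C3 distance, the mean share of their change in bond order that the two forming bonds have made and the synchronicity, all at the transition state. On where the saddle point sits along the path, the transition state is early in both members.

Where does the step end? The reaction energy in electronic energy between the separate, relaxed molecules of the two sides at ωB97M-V/def2-TZVP//B3LYP-D3(BJ)/def2-SVP in the gas phase for the propyl member, -48.8 kcal/mol, and that for the 2-pyridyl member, -49.8 kcal/mol, are about the same. A last pair of barriers goes on the board: the barrier in electronic energy above the separated molecules at B3LYP-D3(BJ)/def2-SVP in the gas phase for the 2-pyridyl member, 8.4 kcal/mol, is lower than that for the propyl member, 11.1 kcal/mol.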